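The 1,3-dioxolan-2-yl member is drawn as `C1COC([N+:1]([BH3-:4])=[CH2:3])O1>>C1COC([N:1]([BH2:4])[CH3:3])O1`, and the 4-methoxyphenyl member as `COc1ccc([N+:1]([BH3-:4])=[CH2:3])cc1>>COc1ccc([N:1]([BH2:4])[CH3:3])cc1`. One class holds both reactions shown: taken from left to right as drawn, either one is a hydride shift from boron to carbon in the Lewis adduct of a borane and an imine.

One group separates the two reactions: the group on N1, a five-membered ring in the 1,3-dioxolan-2-yl member and a six-membered benzene ring in the 4-methoxyphenyl member. In the 1,3-dioxolan-2-yl member, N1 is bonded to the ring carbon that carries both ring oxygens, and two methylene carbons complete the ring. In the 4-methoxyphenyl member, N1 is bonded to a benzene ring carbon, with the methoxy group in the para position to it. On the left-hand side of each reaction, N1 carries a formal positive charge and a double bond to the methylene carbon C3, while B4 carries a formal negative charge and three hydrogens, H4 among them. On the right-hand side, N1 and B4 carry no formal charge, C3 is a methyl carbon that includes H4, and B4 has two hydrogens. The H4-C3 bond is new on the right-hand side, the B4-H4 bond is lost, and C3-N1 drops to a single bond. On both sides the changed group stands directly on N1, an atom whose bonds change, and its attached ring carbon lies two bonds from C3 and two from B4.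

The structures of reactants and products were optimised once, at B3LYP-D3(BJ)/def2-SVP, and both levels use them; two reaction energies within 1.0 kcal/mol of each other are too close to call; otherwise the more negative one is named as the lower; one definition serves both members: right-hand side less left-hand side, taken between the reactant and the product, each at its lowest located minimum; what is compared throughout is the electronic reaction energy in the gas phase. The 1,3-dioxolan-2-yl member has a reaction energy of -32.8 kcal/mol at B3LYP-D3(BJ)/def2-SVP, the 4-methoxyphenyl member one of -30.4 kcal/mol: the 1,3-dioxolan-2-yl member is lower in reaction energy by 2.4 kcal/mol. For the reaction energy at ωB97M-V/def2-TZVP the calculation returns -33.3 kcal/mol for the 1,3-dioxolan-2-yl member and -31.0 kcal/mol for the 4-methoxyphenyl member: a difference of 2.3 kcal/mol, and the 1,3-dioxolan-2-yl member lies lower. The 4-methoxyphenyl member's reaction energy less the 1,3-dioxolan-2-yl member's equals the energy of an exchange on paper, in which the 4-methoxyphenyl member's reaction runs forwards and the 1,3-dioxolan-2-yl member's backwards. On going from B3LYP-D3(BJ)/def2-SVP to ωB97M-V/def2-TZVP the reaction energy of the 1,3-dioxolan-2-yl member shifts by -0.5 kcal/mol, the one of the 4-methoxyphenyl member by -0.6 kcal/mol; with its sign, the difference is +2.4 kcal/mol before and +2.3 kcal/mol after the change, 0.1 kcal/mol apart. For this class the count runs over 115 pairs, which draw on 80 reactions: the median shift of a reaction energy is 0.3 kcal/mol in size, the median change of a difference 0.3 kcal/mol; eight in ten differences change by 0.6 kcal/mol or less; a lower member is named at B3LYP-D3(BJ)/def2-SVP in 79 pairs; at ωB97M-V/def2-TZVP that member stays lower in 74, gives way in none, and the call is too close in 5; this pair was itself counted. Given a further pair from this class, no correction is applied: the difference at B3LYP-D3(BJ)/def2-SVP is taken over at ωB97M-V/def2-TZVP, and eight times out of ten that misses by 0.6 kcal/mol or less; in 74 of the 79 ranked pairs the lower member stays the same; single reaction energies are shifted no more than differences in this class: 0.3 kcal/mol against 0.3 kcal/mol in the median; agreement between the two settings is counted; the accuracy of either level is a separate matter. This pair: a change of 0.1 kcal/mol in the difference, within the 0.6 kcal/mol that covers eight pairs in ten; the 1,3-dioxolan-2-yl member stays the lower member, at B3LYP-D3(BJ)/def2-SVP and at ωB97M-V/def2-TZVP.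

How often such an estimate holds was counted on some computed cases of the class; for further cases it may hold less often.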